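What has to happen to the bonds in `C/C(Br)=[C:2]1/[CH2:9][C:4](=O)[O:1]1>>CC(Br)=[C:2]=[CH2:9].O=[C:4]=[O:1]`, and how high is its barrier?

As drawn, from left to right, this step is a loss of carbon dioxide from a 4-alkylidene beta-lactone to an allene. Two bonds have to break: C9-C4 and O1-C2. Both belong to the one ring of the reactant, a ring of four atoms: O1, C2, C9 and C4. C2 is the ring carbon with the exocyclic double bond, and the far end of that double bond is a carbon bearing bromine and a methyl group. C9 is a methylene group between C2 and C4. C4 is the carbonyl carbon, bonded to O1 as well as to its carbonyl oxygen. In the products the ring is gone. C9-C2 rises to a double bond, giving C2 two double bonds in the allene. C4-O1 rises to a double bond, and C4, now doubly bonded to two oxygens, is the carbon of carbon dioxide.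

The geometries come from B3LYP-D3(BJ)/def2-SVP; the barriers, electronic energies in the gas phase, count from the reactant at its lowest located minimum. From B3LYP-D3(BJ)/def2-SVP to B3LYP-D3(BJ)/def2-TZVP this step's barrier goes from 47.8 kcal/mol to 44.1 kcal/mol: by -3.7 kcal/mol. The moves of 62 steps computed alike in its class have the median -3.6 kcal/mol; eight of ten moves range from -4.0 kcal/mol to -2.8 kcal/mol: this step lies inside that span. On a next step computed alike the B3LYP-D3(BJ)/def2-SVP barrier and the class's median together estimate the barrier that B3LYP-D3(BJ)/def2-TZVP would give, allowance 0.8 kcal/mol: eight of ten or more of the counted steps lay inside. Before anything is added, this step's two barriers stand 3.7 kcal/mol apart; the median puts the sum at 44.2 kcal/mol, a distance of 0.1 kcal/mol: within the allowance. This step belongs to the 62 steps counted. B3LYP-D3(BJ)/def2-TZVP puts this step's barrier too low: on the same geometries ωB97M-V/def2-TZVP gives 52.4 kcal/mol.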